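At the reactant end of the path stands `c1cc([C:7]([CH2:2][CH2:4][CH:5]=[CH2:3])=[CH2:1])ccn1`, a chain of six carbon atoms with a double bond at each end and a pyridyl ring attached at C7. Read along the chain, the atoms are C1, C7, C2, C4, C5 and C3. C1 is the methylene end of the double bond to C7, C2 and C4 are the two saturated methylene carbons in the middle, and C5 carries the terminal double bond to C3. The product, `c1cc([C:7](=[CH2:2])[CH2:1][CH2:3][CH:5]=[CH2:4])ccn1`, has the same constitution as the reactant, `C=CCCC(=C)c1ccncc1`, and only the labels show that the skeleton has been rearranged.

Comparing the two drawings fixes what has to happen. C3-C1 forms between the two methylene termini, and C4-C2 breaks in the middle of the chain. C7-C1 drops to a single bond while C2-C7 rises to a double bond. On the other side C3-C5 drops to a single bond and C5-C4 rises to a double bond. In the transition state the reacting atoms form a ring of six atoms, and the optimised structure has it in the boat shape.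

Three questions remain that the drawings leave open. How high is the barrier? Where on the path does the transition state lie? And where do C3-C1 and C4-C2 each stand at given points of the path?

Two conventions are needed for what comes next. Throughout, bond orders are Wiberg bond orders in the IAO basis and charges are IAO charges. Likewise, energies are given in electronic energy at B3LYP-D3(BJ)/def2-SVP in the gas phase, unless something else is named, and a barrier is counted from the minimum at the reactant end of the path.

The pair of atoms to watch on the way up is C3 and C1, still apart, set against C4 and C2, still joined. In the calculation, 23% into the stretch of the path in which the bonds change, the electronic energy at B3LYP-D3(BJ)/def2-SVP in the gas phase stands at 28.1 kcal/mol above the minimum at the reactant end of the path; C3-C1 is 2.43 Å long (bond order 0.13), C4-C2 is 1.86 Å long (0.79).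

The next thing to look for is the top of the profile. As to its position, the transition state comes at 50% of the stretch of the path in which the bonds change, and judged by how far the bond changes have come, the transition state is central. On the course of each of the two sigma bonds, C3-C1 reaches half of its change at 54% of the stretch of the path in which the bonds change, while C4-C2 reaches half of its change at 46% of that stretch. As to the form of the profile, the path has a single stage.

For the height of the saddle point, the level of the geometry yields a barrier in electronic energy above the minimum at the reactant end of the path at B3LYP-D3(BJ)/def2-SVP in the gas phase that comes to 37.5 kcal/mol. A single-point evaluation on the same geometry yields a barrier in electronic energy above the minimum at the reactant end of the path at ωB97M-V/def2-TZVP//B3LYP-D3(BJ)/def2-SVP in the gas phase that comes to 43.8 kcal/mol.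

What remains is the product side, where the same two atom pairs are to be inspected once more, now close to the end of the stretch. There, 96% into the stretch of the path in which the bonds change, the electronic energy at B3LYP-D3(BJ)/def2-SVP in the gas phase stands at 16.8 kcal/mol above the minimum at the reactant end of the path; C3-C1 is 1.65 Å long (bond order 0.92), C4-C2 is 2.59 Å long (0.05).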